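Bonds that have to break, in `O=[C:2]1[O:4][C@H:11]2[CH:9]=[CH:5][C@:10]1(C(F)(F)F)[CH:3]=[C:8]2CO>>O=[C:2]=[O:4].OC[c:8]1[cH:11][cH:9][cH:5][c:10](C(F)(F)F)[cH:3]1`: C10-C2 and C11-O4. The step drawn here, read from left to right, is a retro-Diels-Alder loss of carbon dioxide from the bicyclic adduct of a 2-pyrone and an alkyne.

Every pair of atoms bonded on the product side is already bonded in the reactant, so the new bonding on the right is all gain in order between old neighbours. Left side, one molecule: two bridgehead carbons, C10 and C11, joined by three bridges of two atoms each, namely C2 and O4, C5 and C9, C3 and C8. Any two of the bridges make up a six-membered ring. The C2 and O4 bridge is a lactone: C2 carries the carbonyl oxygen and is bound to O4, with C2 on C10 and O4 on C11. The other two bridges are carbon-carbon double bonds, C5-C9 and C3-C8. Bridgehead C10 carries the trifluoromethyl group and no hydrogen; bridgehead C11 carries one hydrogen. C8 carries the hydroxymethyl group, and C3, C5 and C9 carry one hydrogen each. Both bridgeheads are stereocentres as drawn.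

Right side, two molecules. One is carbon dioxide, built from C2, O4 and the carbonyl oxygen; O4-C2 rises to a double bond. The other is a benzyl alcohol whose benzene ring runs C10, C5, C9, C11, C8, C3, with the trifluoromethyl group meta to the hydroxymethyl group. In that ring, C10-C5, C10-C3, C9-C11 and C11-C8 gain double-bond character, and C5-C9 and C3-C8, drawn double on the left, are ring bonds of the benzene.

Reaction energies are differences between the separate, relaxed molecules of the two sides; electronic energies in the gas phase are used throughout; both levels are run on one set of geometries, from B3LYP-D3(BJ)/def2-SVP. For this step the calculation gives a reaction energy of -47.0 kcal/mol at M06-2X/def2-TZVP and of -44.5 kcal/mol at ωB97M-V/def2-TZVP: the reaction energy shifts by +2.5 kcal/mol. Among the 367 steps counted for this class, the median shift is +2.7 kcal/mol, with eight of ten between +2.4 kcal/mol and +3.2 kcal/mol; among those counted, this step lies inside that span. For a further step of this class, add 2.7 kcal/mol to its reaction energy at M06-2X/def2-TZVP to estimate the one at ωB97M-V/def2-TZVP; the margin is 0.5 kcal/mol, as far as that span reaches from the median; the margin tells how well the one level can stand in for the other in this class, not how accurate either is. For this step the rule yields -47.0 kcal/mol plus 2.7 kcal/mol, that is -44.3 kcal/mol; at ωB97M-V/def2-TZVP the calculation gives -44.5 kcal/mol, a gap of 0.2 kcal/mol, inside the margin.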